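Which bonds form and break in this step, and between which labelled atoms? In the reactant `COC(=O)C[CH2:3][C:1](=[O:7])[N-:2][N+:4](C)(C)C`, the acyl carbon C1 bears the carbonyl oxygen O7, the methylene carbon C3 and the nitrogen N2. N2 carries a formal negative charge and is bonded to N4, which carries a formal positive charge and three methyl groups. C3 is bonded to another methylene group, and that group bears the methyl ester. The two formal charges leave this single molecule with no net charge. The full step is `COC(=O)C[CH2:3][C:1](=[O:7])[N-:2][N+:4](C)(C)C>>COC(=O)C[CH2:3][N:2]=[C:1]=[O:7].C[N:4](C)C`. The step drawn here, read from left to right, is a Curtius-type rearrangement of an N-acyl aminimide, the carbon group passing from the acyl carbon to nitrogen as the tertiary amine leaves. On the product side stand two neutral molecules. One is `COC(=O)C[CH2:3][N:2]=[C:1]=[O:7]`, an isocyanate whose nitrogen N2 is bonded to C3 and C1. The other is `C[N:4](C)C`, trimethylamine, whose nitrogen is N4. C3-N2 is the new bond. C3-C1 and N2-N4 are gone. C1-N2 rises to a double bond. C1 ends with two neighbours, N2 and O7, each joined to it by a double bond as drawn. N2 and N4 carry no formal charge on the product side, and N4 holds four bonds in the reactant and three in the product. Reaction energies are differences between the separate, relaxed molecules of the two sides; the energies are electronic, in the gas phase; both levels are run on one set of geometries, from B3LYP-D3(BJ)/def2-SVP. The reaction energy of this step is -13.9 kcal/mol at M06-2X/def2-TZVP, -12.8 kcal/mol at ωB97M-V/def2-TZVP, a shift of +1.1 kcal/mol. Among the 33 steps counted for this class, the median shift is +1.1 kcal/mol, with eight of ten between +0.7 kcal/mol and +1.3 kcal/mol; this step, one of those counted, lies inside that span. Given a further step of the class, add 1.1 kcal/mol to its reaction energy at M06-2X/def2-TZVP to estimate the one at ωB97M-V/def2-TZVP, with a margin of 0.4 kcal/mol, that span's farthest reach from its median; the margin tells how well the one level can stand in for the other in this class, not how accurate either is. On this step -13.9 kcal/mol plus 1.1 kcal/mol gives -12.8 kcal/mol, which is the value computed at ωB97M-V/def2-TZVP to the tenth; taken over unchanged, the value at M06-2X/def2-TZVP would lie 1.1 kcal/mol from the one at ωB97M-V/def2-TZVP.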